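The question is how high the barrier of the step `c1(ccc(cc1)C)C1=N[C@H]([C@H]([CH:6]=[CH2:9])O1)CO.c1cc(ccc1[C:1]#[N+:5][O-:3])F>>[O:3]1[N:5]=[C:1](c2ccc(cc2)F)[CH2:9][C@@H:6]1[C@@H]1OC(c2ccc(C)cc2)=N[C@H]1CO` stands, and how long C9-C1 and C6-O3 are at its transition state.

The forecaster thought that both new bonds would develop in one transition state but at different rates. The forecaster was shown the drawings, the bonds that change, the method and what was asked, and no number. It reasoned that the carbon end of the dipole would attack the unhindered terminal carbon C9. It also reasoned that O3 would close onto C6, the carbon that carries the ring. The forecaster expected an early, asynchronous transition state with the carbon-carbon bond clearly further along. It expected C6-O3 to remain the longer of the two because the oxygen end should be slower and the substituent at C6 should hinder its approach. The dipole would have to bend at C1 and N5, and the forecaster judged this distortion to be the main cost of the barrier. It judged that the para fluorine would have little effect on the dipole. The allylic ring oxygen was thought to have a small net effect as well. The forecaster assumed a moderate intrinsic barrier for a simple pair of this kind, counted from separated partners. It reasoned that contacts between the partners would bind them to each other, and that only part of this binding would persist at the saddle point. The forecaster concluded that this would raise the barrier counted from the bound partners.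

This is a cycloaddition of a nitrile oxide to a terminal alkene. In the drawn product C9 is bonded to C1 and C6 to O3, and N5 links C1 to O3 in the new ring. C9 and C6 are joined there by a single bond, C1-N5 has dropped from a triple to a double bond, and C1 carries the fluorophenyl ring.

Behind the coordinates and energies stands the neural network potential OrbMol v2. The potential mimics ωB97M-V with def2-TZVPD. Energies and geometries both include a correction from a small network taught on related steps at the potential's target DFT level. Gas-phase electronic energy is meant, counted from the complex of both partners.

Energy comes next. The step as drawn has a reaction energy of -43.5 kcal/mol, from one end of the path to the other. The climb comes out as a 19.4 kcal/mol barrier, and the blind forecast of 16.0 kcal/mol for the barrier was 3.4 kcal/mol too low. The barrier counts from one arrangement and conformer of the partners, and a lower one is not ruled out.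

What does the saddle point look like? GFN2-xTB provided the Wiberg bond orders and the charges. Among the bonds of the two partners, the calculation finds C9-C6 with a bond order of 1.69 at the transition state, C1-N5 with a bond order of 2.04 and N5-O3 with a bond order of 1.39. The new bonds appear as C9-C1 with a bond order of 0.27 and C6-O3 with a bond order of 0.18.

The product supplies the comparison for the distances, with C9-C1 at 1.51 Å at the path's product end and C6-O3 measuring 1.44 Å at the path's end. The calculated geometry has C9-C1 of length 2.16 Å at the transition state, and the forecast of 2.21 Å for C9-C1 was 0.05 Å too long. Beside it stands C6-O3 measuring 2.31 Å in the transition state. The forecast of 2.40 Å for C6-O3 turned out 0.09 Å too long.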